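The structures of `FC(F)(F)[C:2]#[CH:1].C1CO[BH:6]O1>>FC(F)(F)/[CH:2]=[CH:1]/[B:6]1OCCO1` put a trifluoromethyl group on the alkyne carbon C2 and a hydrogen on the alkyne end C1, while boron B6 bears the hydrogen H6 and two ring oxygens. As drawn, from left to right, this step is a hydroboration of an alkyne by a free monomeric borane, boron and hydrogen adding to one side over four centres. Of the two molecules on the left, one is a three-carbon alkyne, with C1 and C2 joined by the triple bond. The other is a cyclic borane, a five-membered ring of one boron atom, two oxygen atoms and two methylene groups. The right side holds one molecule, an alkene with the boron ring at one end and the trifluoromethyl group at the other. Two bonds are new on that side: C1-B6, which ties the boron to the carbon that carried a hydrogen from the start, and C2-H6, which puts the hydrogen from boron on the carbon bearing the trifluoromethyl group. One bond is gone, B6-H6. C1-C2 is a triple bond on the left and a double bond on the right. Each alkene carbon on the right carries one hydrogen. The drawing places the boron ring and the trifluoromethyl group trans across that double bond, with B6 and H6 on the same side of it. The two reaction energies told here are taken between the separate, relaxed molecules of the two sides, as the product side's energy less the reactant side's; throughout this class two molecules become one; a single level serves throughout, B3LYP-D3(BJ)/def2-SVP in the gas phase, for geometries and harmonic frequencies too. A correction of +3.8 kcal/mol leads from this step's reaction energy of -60.8 kcal/mol in electronic energy to -57.0 kcal/mol with zero-point energy. Joining two molecules into one turns part of their free motion into vibrations; each vibration holds zero-point energy even at absolute zero, and the product side carries more of that energy. Over 22,029 computed steps of every class in which two molecules become one (up to 28 non-hydrogen atoms), around a median of +4.5 kcal/mol, four in five of the corrections lie from +3.4 kcal/mol to +5.6 kcal/mol; for a similar step of a class not counted here: add 4.5 kcal/mol to its electronic reaction energy; margin 1.1 kcal/mol. That margin comes from the classes counted, most of them cycloadditions, and holds less often outside them. In this class by itself 104 steps are counted: a median correction of +4.4 kcal/mol, with four in five from +3.8 kcal/mol to +4.6 kcal/mol; this step lies at the lower end of that range. To estimate the reaction energy with zero-point energy of a further step of this class, add 4.4 kcal/mol to its electronic reaction energy and allow 0.6 kcal/mol (how far that range reaches from its median); a margin here is on the correction alone, not on the reaction energy's own accuracy. On this step, by the count of molecules alone, -60.8 kcal/mol plus 4.5 kcal/mol gives -56.3 kcal/mol, 0.7 kcal/mol from the computed -57.0 kcal/mol: inside the count's margin of 1.1 kcal/mol. The class's rule yields -60.8 kcal/mol plus 4.4 kcal/mol, that is -56.4 kcal/mol, and leaves 0.6 kcal/mol to the computed -57.0 kcal/mol: inside the class's margin of 0.6 kcal/mol; on this step the class's rule is the closer of the two.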